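Start with the ring as drawn. The reactant `O=[C:7]1[CH:8]=[CH:3][CH2:6][NH:1]1` is a ring of five atoms: the nitrogen N1 carries one hydrogen and sits between the carbonyl carbon C7 and the methylene carbon C6. C7 bears the oxygen and is joined to C8, and C8 is doubly bonded to C3, which in turn is the neighbour of C6. So the hydrogen that moves, H6, starts on a carbon flanked by the nitrogen on one side and by the alkene on the other.

In the product `[O-][C:7]1=[CH:8][CH2:3][CH:6]=[NH+:1]1` that hydrogen sits on the adjacent carbon. The bond C6-H6 breaks and the bond C3-H6 forms. The drawn double bonds move round the ring in the same step: N1-C6 rises to a double bond, C3-C8 drops to a single bond, C7-C8 rises to a double bond, and the bond from C7 to the oxygen drops to a single bond. The product as drawn has a positive formal charge on N1 and a negative one on the oxygen, where the reactant has no formal charges at all. At the saddle point the reacting atoms C6, H6 and C3 form a ring of three atoms: the hydrogen bridges two carbons that stay bonded to each other.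

The saddle point and the minima on both sides were located at B3LYP-D3(BJ)/def2-SVP, and the other levels are single points on those structures. What does a hydrogen shift between neighbouring carbons cost here? And how does that cost move when the level changes? To fix the convention before any energy appears: what follows is electronic energy at B3LYP-D3(BJ)/def2-SVP in the gas phase wherever nothing else is named, with each barrier counted from the minimum at the reactant end of the path.

The shifts come ahead of the barriers. Leaving out the dispersion correction is the nearest change to look at, and at B3LYP-D3(BJ)/def2-SVP, in electronic energy, the D3(BJ) dispersion term moves the barrier, counted from the minimum at the reactant end of the path, by 0.1 kcal/mol, which counts as about the same. Next in line, going from B3LYP-D3(BJ)/def2-SVP to M06-2X/def2-TZVP//B3LYP-D3(BJ)/def2-SVP, in electronic energy in the gas phase, moves the barrier, counted from the minimum at the reactant end of the path, by 0.6 kcal/mol, which counts as about the same. For the remaining level, going from B3LYP-D3(BJ)/def2-SVP to ωB97M-V/def2-TZVP//B3LYP-D3(BJ)/def2-SVP, in electronic energy in the gas phase, raises the barrier, counted from the minimum at the reactant end of the path, by 1.4 kcal/mol.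

Now the barriers themselves, in the same order of levels. For the geometry's own level the calculation gives a barrier in electronic energy above the minimum at the reactant end of the path at B3LYP-D3(BJ)/def2-SVP in the gas phase that comes to 46.8 kcal/mol. With the dispersion term left out it gives a barrier in electronic energy above the minimum at the reactant end of the path at B3LYP/def2-SVP//B3LYP-D3(BJ)/def2-SVP in the gas phase that comes to 46.7 kcal/mol. Then comes a barrier in electronic energy above the minimum at the reactant end of the path at M06-2X/def2-TZVP//B3LYP-D3(BJ)/def2-SVP in the gas phase that comes to 47.4 kcal/mol. The calculation closes the series with a barrier in electronic energy above the minimum at the reactant end of the path at ωB97M-V/def2-TZVP//B3LYP-D3(BJ)/def2-SVP in the gas phase that comes to 48.2 kcal/mol.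

How does the charge-separated product stand against the lactam? At the geometry's own level the calculation gives a reaction energy in electronic energy between the minima at the two ends of the path at B3LYP-D3(BJ)/def2-SVP in the gas phase that comes to 34.9 kcal/mol. Taking the dispersion term away gives a reaction energy in electronic energy between the minima at the two ends of the path at B3LYP/def2-SVP//B3LYP-D3(BJ)/def2-SVP in the gas phase that comes to 34.8 kcal/mol. After that comes a reaction energy in electronic energy between the minima at the two ends of the path at M06-2X/def2-TZVP//B3LYP-D3(BJ)/def2-SVP in the gas phase that comes to 35.5 kcal/mol. The remaining single point gives a reaction energy in electronic energy between the minima at the two ends of the path at ωB97M-V/def2-TZVP//B3LYP-D3(BJ)/def2-SVP in the gas phase that comes to 35.8 kcal/mol.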